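`[H]/N=C1\CC(C)[CH:2](C)[N:5]1C`

Notes to self, the groups at C2 and N5 as drawn: `[H]/N=C1\CC(C)[CH:2](C)[N:5]1C>>[H]/N=C1\C[C@H](C)[C-:2](C)[N@H+:5]1C`. Sorted by what happens to the bonds, this step stands with steps that start from one molecule, from two public data sets, recomputed at one level, in which likewise a hydrogen-nitrogen bond forms and a carbon-hydrogen bond breaks. In the steps of one class the same bonds change and the same ones share an atom; the members have at most 9 non-hydrogen atoms.

C2 carries a methyl group and H2, the one hydrogen on that carbon. N5 carries a methyl group and no hydrogen. Its other two bonds stay inside the ring, one to C2 and one to an unlabelled carbon that bears an imine group outside the ring, with one hydrogen on the imine nitrogen. C2 and N5 are direct neighbours. The other ring neighbour of C2 is a methine carbon with its own methyl group, and a methylene links that carbon to the imine carbon. That makes the reactant a five-membered ring of four carbons and one nitrogen, a neutral molecule with no formal charges.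

One bond breaks and one forms, and both involve H2: C2-H2 breaks and N5-H2 forms, in the same step. The partner of H2 in the new bond is the ring atom right beside its old one.

The product has N5-H2 as its new bond. N5 now bears the former H2 and a formal positive charge, and C2 bears a formal negative charge and no hydrogen, with the two charges on adjacent atoms of a molecule that is neutral overall.

The two barriers are taken from the minimum at the reactant end of the path; one level serves throughout, B3LYP-D3(BJ)/def2-SVP, for geometries and harmonic frequencies too; free energies are for an ideal gas at 1 atm, 298.15 K; in this class one molecule passes through the saddle point. Zero-point energy, thermal enthalpy and entropy all change on the way up; the first two changes, and minus the temperature times the third, make the electronic barrier a free energy of activation. For this step the calculation gives 91.1 kcal/mol in electronic energy and 87.4 kcal/mol in free energy: its correction is -3.7 kcal/mol. Four in five of 197 counted steps of the class show a correction from -4.4 kcal/mol to -3.0 kcal/mol, median -3.7 kcal/mol; this step's correction lies inside that range. Taking 3.7 kcal/mol off the electronic barrier of each of these steps gave the one in free energy to within 0.7 kcal/mol in at least four cases in five: the margin to keep. Applied here the rule yields 87.4 kcal/mol, the calculation 87.4 kcal/mol; that leaves 0.0 kcal/mol, which is inside the margin.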